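In `OC[C:1](=[O:6])[CH:7](O)[O:2]O>>OC[C:1]1([O:2]O)[O:6][CH:7]1O` the bonds C1-O2 and C7-O6 have to be made, and C7-O2 has to be broken. A class here gathers steps in which the same bonds change; in this step two carbon-oxygen bonds form, a carbon-oxygen bond breaks and a carbon-oxygen double bond becomes a single bond; its fellow members are steps that start from one molecule, from two public data sets, recomputed here. The sorting looks at the changing bonds and at which of them share an atom, at nothing beyond in the molecule; the members hold up to 10 non-hydrogen atoms. The reactant is a chain of three carbons. Its middle carbon, C1, is a ketone carbon: it carries the double bond to O6, a hydroxymethyl group and C7. C7, at the end of the chain, bears one hydrogen, a hydroxyl group and a hydroperoxy group attached through O2, whose outer oxygen carries a hydrogen. The two oxygens O2 and O6 change partners: O2 passes from C7 to C1, and O6, bound to C1 alone in the reactant, takes C7 as a second neighbour. C1-O6 drops to a single bond, and C1 goes from three neighbours to four. At the saddle point the reacting atoms form a ring of four atoms. The product is an epoxide with a new three-membered ring of C1, O6 and C7; C1 now bears the hydroperoxy group beside the hydroxymethyl group, and C7 bears the hydroxyl group and its hydrogen. Gas phase, electronic energies, barriers from the minimum at the reactant end of the path; the geometries come from B3LYP-D3(BJ)/def2-SVP. 57.2 kcal/mol at M06-2X/def2-TZVP, 54.1 kcal/mol at ωB97M-V/def2-TZVP: this step's barrier moves by -3.1 kcal/mol between the two. Its class, 72 steps computed alike, has a median of -3.0 kcal/mol for that change, with eight of ten from -3.9 kcal/mol to -2.4 kcal/mol: this step lies inside that span. The barrier at ωB97M-V/def2-TZVP of a next step computed alike is estimated by its barrier at M06-2X/def2-TZVP with the class's median added, give or take 0.9 kcal/mol: the sum lay that near in eight of ten or more of the steps counted. This step's own barriers, 57.2 kcal/mol at M06-2X/def2-TZVP and 54.1 kcal/mol at ωB97M-V/def2-TZVP, differ by 3.1 kcal/mol; the class's median added gives a sum of 54.2 kcal/mol, 0.1 kcal/mol away: within the allowance. This step is one of the 72 steps counted.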